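`CS[C:4]([O:2][CH2:7][C:8](Br)=[CH2:9])=[S:3]`

Notes to self on this one. Start at the thiocarbonyl carbon C4: it holds S3 by a double bond, O2 by a single bond, and a second sulfur that carries a methyl group. O2 is joined to the methylene carbon C7, C7 is bonded to C8, C8 carries the bromine, and C8 is double-bonded to the terminal carbon C9. So the bromine sits on the middle carbon of the three-carbon unit C7, C8, C9, and the chain from C9 through C8, C7, O2 and C4 reaches S3.

The change as drawn: `CS[C:4]([O:2][CH2:7][C:8](Br)=[CH2:9])=[S:3]>>CS[C:4](=[O:2])[S:3][CH2:9][C:8](Br)=[CH2:7]`. As drawn, from left to right, this step is a concerted [3,3] rearrangement of an O-allylic thiono compound to the S-allylic thiolo compound.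

Comparing the two sides, S3-C9 forms and O2-C7 breaks. C4-O2 rises to a double bond and S3-C4 drops to a single bond. C7-C8 rises to a double bond and C8-C9 drops to a single bond. So on the right-hand side C7 is the terminal methylene carbon, C9 is the methylene carbon on S3, and C4 holds O2 as its double-bonded partner. The bromine stays on C8, and the sulfur with the methyl group stays on C4. Along the path the bonds change in one stage.

Two conventions for everything that comes now. Unless something else is named, an energy here is an electronic energy at B3LYP-D3(BJ)/def2-SVP in the gas phase, and a barrier is counted from the minimum at the reactant end of the path. By bond order is meant the Wiberg bond order in the IAO basis.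

Along the path the bonds to read are S3-C9 and O2-C7. 3% into the stretch of the path in which the bonds change, the electronic energy at B3LYP-D3(BJ)/def2-SVP in the gas phase stands at 15.3 kcal/mol above the minimum at the reactant end of the path; S3-C9 is 2.76 Å long (bond order 0.06), O2-C7 is 1.48 Å long (0.86).

Where does the transition state lie? The transition state lies at 40% of the stretch of the path in which the bonds change.

How high does it stand? The saddle point comes out with a 26.7 kcal/mol barrier in electronic energy above the minimum at the reactant end of the path at B3LYP-D3(BJ)/def2-SVP in the gas phase. Beside that stands a 31.8 kcal/mol barrier in electronic energy above the minimum at the reactant end of the path at ωB97M-V/def2-TZVP//B3LYP-D3(BJ)/def2-SVP in the gas phase.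

How far have the forming and breaking bonds come there, by bond order? The two forming and breaking bonds have made 44% of their change in bond order at the transition state, on average: by that measure (under 40% early, over 60% late) it is central; where it lies on the way, in per cent of the stretch, is another measure. At the transition state O2, C4, S3, C9, C8 and C7 form a ring of six atoms, laid out roughly as in the boat form of cyclohexane, not as in its chair form.

Then back to S3-C9 and O2-C7. 50% into the stretch of the path in which the bonds change, the electronic energy at B3LYP-D3(BJ)/def2-SVP in the gas phase stands at 25.4 kcal/mol above the minimum at the reactant end of the path; S3-C9 is 2.42 Å long (bond order 0.50), O2-C7 is 1.98 Å long (0.30). At 50% of that stretch the path is not yet at its end: the energy there lies 37.0 kcal/mol above the minimum at the product end of the path. The step comes out with a reaction energy of -11.6 kcal/mol in electronic energy between the minima at the two ends of the path at B3LYP-D3(BJ)/def2-SVP in the gas phase.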